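`C[S@:6](=[O:2])[S:4][CH:3](c1ccoc1)c1ccoc1`

Two furan rings sit on C3, which also holds the hydrogen H3 and the sulfur S4; next along the chain stands a second sulfur, S6, which carries a methyl group and is doubly bonded to the oxygen O2. Each ring is five-membered, with one ring oxygen, and is joined to C3 through a ring carbon that has no bond to that oxygen. S6 is a stereocentre as drawn, with its configuration specified, whereas C3, bearing two identical rings, is not. The reaction reads `C[S@:6](=[O:2])[S:4][CH:3](c1ccoc1)c1ccoc1>>C[S:6][OH:2].c1cc([C:3](c2ccoc2)=[S:4])co1`. The step drawn here, read from left to right, is a syn elimination of a thiosulfinate over five centres, giving a thiocarbonyl compound and a sulfenic acid. The five atoms involved lie in the sequence H3, C3, S4, S6, O2, and the reactant has no bond between the two ends of this sequence. H3 leaves C3 as H3-C3 breaks and ends on O2, where H3-O2 forms. S4-S6 breaks, and this separates the molecule into two products. In the sulfenic acid `C[S:6][OH:2]`, S6-O2 drops to a single bond, and O2 now bears the former H3; S6 is no longer a stereocentre. In the thiocarbonyl compound `[S:4]=[C:3](c1ccoc1)c1ccoc1`, C3-S4 rises to a double bond, C3 bears no hydrogen, and S4 is a terminal atom. The geometries come from B3LYP-D3(BJ)/def2-SVP; the barriers, electronic energies in the gas phase, count from the reactant at its lowest located minimum. From B3LYP-D3(BJ)/def2-SVP to ωB97M-V/def2-TZVP this step's barrier goes from 13.4 kcal/mol to 25.1 kcal/mol: by +11.7 kcal/mol. The median move among 96 steps of its class computed alike is +10.6 kcal/mol; the middle eight tenths reach from +9.5 kcal/mol to +11.8 kcal/mol: this step lies inside that span. The class's median added to the barrier at B3LYP-D3(BJ)/def2-SVP estimates the barrier at ωB97M-V/def2-TZVP for a next step computed alike, 1.2 kcal/mol being the allowance: the sum lay that near in eight of ten or more of the steps counted. If nothing is added, this step's barrier at B3LYP-D3(BJ)/def2-SVP is 11.7 kcal/mol off the one at ωB97M-V/def2-TZVP; the sum comes to 24.0 kcal/mol with the median, 1.1 kcal/mol away: within the allowance. None of the 96 steps counted is this step.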